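How high is the barrier of this step, and which of its numbers should I call "the barrier"?

Let us start with the drawing, since that is all you have before any calculation: `COC(=O)[C:3]#[N+:4][N-:5]C.COC[C:9](C)=[CH2:6]>>COC[C@:9]1(C)[C:3](C(=O)OC)=[N:4][N:5](C)[CH2:6]1`. In `C[N-:5][N+:4]#[C:3]C(=O)OC` the ester group sits on C3, N4 stands in the middle of the chain, and N5 carries a methyl group. In `[CH2:6]=[C:9](C)COC` C9 bears a methyl group and a methoxymethyl group, while C6 is a methylene end. The new bonds are C3-C9 and N5-C6, C3-N4 drops from a triple to a double bond, and C9-C6 drops to a single bond. The product has a five-membered ring made of C3, N4, N5, C6 and C9, and C9 ends up with four carbon neighbours.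

As drawn, from left to right, this step is a 1,3-dipolar cycloaddition of a nitrile imine to an alkene.

A forecaster saw these structures and no energies. The forecaster reasoned that the ester group on C3 should help the dipole take up electrons from the alkene. It expected the forming C3-C9 bond to work against this by having to push past the two groups on C9. The forecaster also thought that the orbitals should steer the carbon end of the dipole toward C6 and away from C9. For the energy of the whole step, the forecaster reasoned that trading two pi bonds for two sigma bonds and a ring should pay off handsomely. It expected the new quaternary carbon and the five-membered ring to take some of that gain back.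

Now to the energies. The setting, unless another is named: electronic energy, ωB97M-V/def2-TZVP//B3LYP-D3(BJ)/def2-SVP, the gas phase, with a barrier measured from the separated molecules. For this step the calculation finds a barrier of 9.6 kcal/mol at ωB97M-V/def2-TZVP//B3LYP-D3(BJ)/def2-SVP in the gas phase, in electronic energy, above the separated molecules. The blind forecast of 14.0 kcal/mol for the barrier in electronic energy above the separated molecules at ωB97M-V/def2-TZVP//B3LYP-D3(BJ)/def2-SVP in the gas phase turned out 4.4 kcal/mol too high.

All the barriers that come next belong to one and the same saddle point; what changes from sentence to sentence is the kind of energy. Zero-point energy comes in with a barrier of 10.5 kcal/mol at ωB97M-V/def2-TZVP//B3LYP-D3(BJ)/def2-SVP in the gas phase, in electronic energy with zero-point energy, above the separated molecules. Enthalpy brings a barrier of 10.1 kcal/mol at ωB97M-V/def2-TZVP//B3LYP-D3(BJ)/def2-SVP in the gas phase, in enthalpy, above the separated molecules. Free energy then gives a barrier of 23.8 kcal/mol at ωB97M-V/def2-TZVP//B3LYP-D3(BJ)/def2-SVP in the gas phase, in free energy (harmonic, 1 atm), above the separated molecules. Put as a shift, going from electronic energy to free energy (harmonic, 1 atm) at B3LYP-D3(BJ)/def2-SVP in the gas phase raises the barrier, counted from the separated molecules, by 14.2 kcal/mol.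

The treatment of low modes after Grimme places each vibration's entropy between that of a harmonic oscillator and that of a free rotor, nearer the rotor the softer the vibration, while zero-point energy and enthalpy stay harmonic. With that treatment the step shows a barrier of 24.3 kcal/mol at ωB97M-V/def2-TZVP//B3LYP-D3(BJ)/def2-SVP in the gas phase, in free energy (low modes after Grimme, 1 atm), above the separated molecules. The standard state is the last choice to make, and it gives a barrier of 21.9 kcal/mol at ωB97M-V/def2-TZVP//B3LYP-D3(BJ)/def2-SVP in the gas phase, in free energy (harmonic, 1 M), above the separated molecules. Its counterpart with the treated low modes is a barrier of 22.5 kcal/mol at ωB97M-V/def2-TZVP//B3LYP-D3(BJ)/def2-SVP in the gas phase, in free energy (low modes after Grimme, 1 M), above the separated molecules.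

Now for where the step leads. The path ends at a reaction energy of -64.7 kcal/mol at ωB97M-V/def2-TZVP//B3LYP-D3(BJ)/def2-SVP in the gas phase, in electronic energy, between the minima at the two ends of the path. The geometry's own method gives a reaction energy of -58.6 kcal/mol at B3LYP-D3(BJ)/def2-SVP in the gas phase, in electronic energy, between the minima at the two ends of the path. The separated species give a reaction energy of -73.1 kcal/mol at ωB97M-V/def2-TZVP//B3LYP-D3(BJ)/def2-SVP in the gas phase, in electronic energy, between the separate, relaxed molecules of the two sides. The blind forecast of -47.0 kcal/mol for the reaction energy in electronic energy between the separate, relaxed molecules of the two sides at ωB97M-V/def2-TZVP//B3LYP-D3(BJ)/def2-SVP in the gas phase turned out 26.1 kcal/mol too high.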